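A: Read the groups off the drawing first: `C=[CH:7][O:2][C:6](=C)[N:9](N)O>>C=[C:6]=[O:2].C=[CH:7][N:9](N)O`. C6 carries a methylene end and is bonded to both O2 and N9. O2 links C6 to C7, the inner carbon of a vinyl group. N9 carries an amino group and a hydroxy group.

B: Which bonds have to change between the two sides?

A: N9-C7 forms, C7-O2 breaks and N9-C6 breaks. C6-O2 rises to a double bond.

B: Where does that leave the fragments?

A: C7 keeps the methylene end of its vinyl group and now sits on N9, which keeps its amino and hydroxy groups. That gives `C=CN(N)O`. C6 keeps O2 and its own methylene end, and these leave as `C=C=O`.

B: What shape do the reacting atoms take on the way?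

A: At the saddle point they form a ring of four atoms: C7, O2, C6 and N9. That saddle point and the minima on both sides were optimised at B3LYP-D3(BJ)/def2-SVP, in the gas phase. Every other level here is a single point on those geometries.

B: Then two questions are open. How high is the barrier at the level of the geometries, and what do the other levels give for this step?

A: For the counting, barriers are counted from the minimum at the reactant end of the path; unless something else is named they are given in electronic energy, in the gas phase, at B3LYP-D3(BJ)/def2-SVP. The calculation gives this step a 47.5 kcal/mol barrier in electronic energy above the minimum at the reactant end of the path at B3LYP-D3(BJ)/def2-SVP in the gas phase. The step comes with a 2.7 kcal/mol reaction energy in electronic energy between the minima at the two ends of the path at B3LYP-D3(BJ)/def2-SVP in the gas phase.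

B: Keep those geometries and turn to the first single point. What does the step look like there?

A: That single point finds a 48.8 kcal/mol barrier in electronic energy above the minimum at the reactant end of the path at B3LYP/def2-SVP//B3LYP-D3(BJ)/def2-SVP in the gas phase. For the two ends of the step it has a 2.1 kcal/mol reaction energy in electronic energy between the minima at the two ends of the path at B3LYP/def2-SVP//B3LYP-D3(BJ)/def2-SVP in the gas phase.

B: And the shift against the level of the geometries?

A: Going from B3LYP-D3(BJ)/def2-SVP to B3LYP/def2-SVP//B3LYP-D3(BJ)/def2-SVP, in electronic energy in the gas phase, raises the barrier, counted from the minimum at the reactant end of the path, by 1.3 kcal/mol.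

B: Now the second single point. What comes out for the barrier?

A: Here the step has a 49.1 kcal/mol barrier in electronic energy above the minimum at the reactant end of the path at M06-2X/def2-TZVP//B3LYP-D3(BJ)/def2-SVP in the gas phase. Its two ends are separated by a 3.4 kcal/mol reaction energy in electronic energy between the minima at the two ends of the path at M06-2X/def2-TZVP//B3LYP-D3(BJ)/def2-SVP in the gas phase.

B: And the shift at this level?

A: Going from B3LYP-D3(BJ)/def2-SVP to M06-2X/def2-TZVP//B3LYP-D3(BJ)/def2-SVP, in electronic energy in the gas phase, raises the barrier, counted from the minimum at the reactant end of the path, by 1.6 kcal/mol.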